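Notes for later, one step. The forecaster saw the structures, the bonds that change, the level, the medium and what was asked, and it saw no number of the calculation.

The step as drawn: `c12c(c(C(=O)N)cn2[C@@H]2O[C@H](CO)[C@H]([C@H]2O)O)c(n[n:6]n1)N.[CH3:9][Br:1]>>c1(N)n[n+:6](nc2c1c(C(=O)N)cn2[C@@H]1O[C@H](CO)[C@@H](O)[C@H]1O)[CH3:9].[Br-:1]`. Reading it off: N6 is the middle one of three adjacent ring nitrogens in a six-membered ring, and that ring is fused to a five-membered ring whose nitrogen bears the sugar. The six-membered ring also has an amino group on carbon, and the five-membered ring has a carboxamide group. The bromomethane supplies C9 and Br1. N6-C9 forms and C9-Br1 breaks, so two neutral reactants give a cation and bromide. The change drawn is an SN2 attack on an alkyl halide by the ring nitrogen of a pyridine-type heteroarene.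

The forecaster reasoned that two neutral partners become a cation and an anion here, and that only the attraction between the two ions would offset that separation of charge. It reasoned that N6 should be a poor nucleophile on its own, given the inductive pull of its two nitrogen neighbours. The forecaster expected the amino group and the pyrrole-type nitrogen to push electron density into the ring, and it thought the cation could spread its charge over the large system. The forecaster judged the barrier from these points. The forecaster reasoned that bromide is a good leaving group, and it expected C9-Br1 to stretch at the saddle point. The forecaster argued that the weak nucleophile and the charge separation should require N6 to come close to C9.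

OrbMol v2 (a neural network potential) supplied coordinates and energies. The zero is the complex of both partners, in gas-phase electronic energy, unless said otherwise.

First the height of the step, where the calculation finds a barrier that comes to 32.8 kcal/mol. The blind forecast of 29.0 kcal/mol for the barrier turned out 3.8 kcal/mol too low. The path started from one starting conformer.

Now the bonding at the transition state. Charges and Wiberg bond orders were taken from GFN2-xTB. The two changing bonds carry an N6-C9 bond order of 0.42 in the transition structure and a C9-Br1 bond order of 0.48. Across the two partners, the substrate has given up charge at the saddle point, and the bromomethane has taken up charge at the saddle point.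

Then the distances, one bond at a time. The new bond N6-C9 shows N6-C9 at 1.47 Å at the path's product end, and the computed saddle point shows N6-C9 of length 1.93 Å at the saddle point. The guess of 2.02 Å for N6-C9 came out 0.09 Å too long.

On the bromine side, the reactant has C9-Br1 measuring 1.95 Å at the reactant end, and the saddle point has C9-Br1 of length 2.57 Å at the transition state. The forecast of 2.47 Å for C9-Br1 proved 0.10 Å too short. The potential was built to copy ωB97M-V/def2-TZVPD.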